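Look at the reactant `O1[CH2:8][N:4]2[CH2:7][CH:3]12` and see what sits on the reacting atoms. N4 is bonded to three carbons: C8, C7 and C3. C3 is a methine carbon that also carries the ring oxygen, and that same oxygen is bonded to the methylene C8. C7 is a methylene bonded to N4 and C3, which closes a three-membered ring. Now the product, `O1[CH2:8][CH:3]1[N:4]=[CH2:7]`. What has to change? C3-C8 forms, C3-C7 breaks and C8-N4 breaks. C7-N4 rises to a double bond. The oxygen keeps both of its carbons, so in the product it sits in a three-membered ring with C3 and C8.

What would you expect with no computer at hand? The forecaster reasoned that a skeletal rearrangement of a small saturated heterocycle, with two sigma bonds lost and one made, should carry a high barrier. It reasoned that opening the nitrogen ring would help somewhat, but that the product ring should hand some of that back. The forecaster pictured C8 anchored on the oxygen and swinging from N4 to C3, much like a shift in an ylide. It expected the migrating carbon to be loosely bound at the saddle point, with C8-N4 stretched and C3-C8 still long. The forecaster thought the oxygen lone pair would support the departing carbon, so it expected C8-N4 to be further along than C3-C8.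

The RGD1 data set reports no path followed from this saddle point at a DFT level; it assigned the saddle point to this reaction with a trained classifier. The saddle point and the energies are the set's: electronic energies at B3LYP-D3/TZVP in the gas phase, each side as the set optimised it. Ours, at B3LYP-D3(BJ)/def2-SVP on the set's geometries, are the bond orders (Wiberg, IAO basis) and the IAO charges.

How does the four-atom ring of reacting atoms look at the saddle point? The optimised structure has 1.60 Å for C3-C8 and 1.52 Å for C3-C7 and 2.18 Å for C8-N4 at the transition state. For the new carbon-carbon contact, the forecast of 2.05 Å for C3-C8 was 0.45 Å too long. The forecast of 2.15 Å for C8-N4 was 0.03 Å too short, which counts as a hit.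

How far has each bond come? In shares of the change, C8-N4 stands at 77% of its change in bond order, and C3-C8 stands at 68% of its change in bond order. Between those two bonds, the blind forecast that C8-N4 would be further along than C3-C8 at the transition state has the numbers leaning in its favour: they put C8-N4 ahead, though not by enough on every measure for a firm call. And the ring bond of C7? Here C3-C7 stands at 13% of its change in bond order at the transition state, and at the transition state, C3-C7 is less advanced than C3-C8. Its neighbour shows a C7-N4 bond order of 1.19 at the transition state. Over the set, the three forming and breaking bonds have made 53% of their change in bond order on average, and the saddle point is central.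

How high is the climb? The calculation finds a 63.8 kcal/mol barrier above the reactant. On that height, the blind forecast of 72.0 kcal/mol for the barrier was 8.2 kcal/mol too high. Comparing the two sides yields a reaction energy that comes to -19.5 kcal/mol. The way back faces a reverse barrier of 83.3 kcal/mol above the product.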